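`C[C:2](N)=[O:1].C[C:7](O)=[C:3](C)C`

Which bonds between C2, O1, C3 and C7 have to be made, and which have to change their order? You can read them off the reaction as drawn: `C[C:2](N)=[O:1].C[C:7](O)=[C:3](C)C>>C[C:2]1(N)[O:1][C:3](C)(C)[C:7]1(C)O`. A carbon-carbon bond forms, a carbon-oxygen bond forms, a carbon-carbon double bond becomes a single bond and a carbon-oxygen double bond becomes a single bond: this step and the other members of its class, steps that start from two molecules, taken from a public data set and computed anew, share this pattern of bonds. Membership goes by the changing bonds and by which of them share an atom, not by what else the molecules bear; the largest member has 10 non-hydrogen atoms.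

Start with the two molecules in front of you. One is acetamide: C2 carries a methyl group and an amino group, and it is double-bonded to O1. The other is an enol: C7 carries a methyl group and a hydroxyl group, and it is double-bonded to C3, which carries two methyl groups. How many neighbours does each reacting atom have here? C2, C3 and C7 have three each, and O1 has one.

What has to happen between the two molecules? C7 of the enol attaches to C2 of the amide, and that gives you the new bond C7-C2. O1 of the amide attaches to C3 of the enol, and that gives you the new bond C3-O1. And the two double bonds? C7-C3 drops to a single bond, and C2-O1 drops to a single bond.

What do you get? The product has a new ring of three carbons and one oxygen: the amide brings C2 and O1 to it, the enol brings C7 and C3. Each of the three carbons C2, C3 and C7 now has four neighbours, and O1 now has two, C2 and C3.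

Gas phase, electronic energies, barriers from the separated molecules; the geometries come from B3LYP-D3(BJ)/def2-SVP. This step's barrier is 58.7 kcal/mol at M06-2X/def2-TZVP and 56.4 kcal/mol at ωB97M-V/def2-TZVP: it moves by -2.3 kcal/mol. Its class, 193 steps computed alike, has a median of -1.5 kcal/mol for that change, with eight of ten from -2.3 kcal/mol to -0.9 kcal/mol: this step lies at the lower edge of that span. Take the barrier at M06-2X/def2-TZVP of a next step computed alike and add the median of its class; the barrier at ωB97M-V/def2-TZVP should lie within 0.8 kcal/mol of that: the sum lay that near in eight of ten or more of the steps counted. If nothing is added, this step's barrier at M06-2X/def2-TZVP is 2.3 kcal/mol off the one at ωB97M-V/def2-TZVP; the sum with the median, 57.2 kcal/mol, is 0.8 kcal/mol off, within the allowance. This step is one of the 193 steps counted.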